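The groups at the reacting atoms can be read straight from the drawn step, `CC(=O)[N-:8]/[N+:9](C)=[N:7]/C.C/[CH:2]=[CH:4]/CC#N>>CC(=O)[N:8]1[N:9](C)[N:7](C)[C@H:2](C)[C@H:4]1CC#N`. As drawn, from left to right, this step is a 1,3-dipolar cycloaddition of an azimine to an alkene. On the left stands the azimine `C/[N:7]=[N+:9](\C)[N-:8]C(C)=O`, an open chain of three nitrogens. Its end atom N8 bears an acetyl group and a formal negative charge. The central atom N9 bears a methyl group and a formal positive charge. The other end atom, N7, bears a methyl group and is drawn double-bonded to N9. Beside it stands the alkene `C/[CH:2]=[CH:4]/CC#N`, whose double bond C2-C4 is drawn trans. C2 carries a methyl group and one hydrogen; C4 carries one hydrogen and a methylene group. The cyano group stands on that methylene carbon, one carbon away from C4. On the right stands a single molecule, `CC(=O)[N:8]1[C@H:4](CC#N)[C@@H:2](C)[N:7](C)[N:9]1C`, with a saturated ring of five atoms in the sequence N8, N9, N7, C2, C4. Two bonds are new on this side: N7-C2 and N8-C4. N7-N9 drops to a single bond, and C2-C4 drops to a single bond. No bond is lost outright. The product is drawn with no formal charges, and C2 and C4 are drawn as stereocentres. One set of geometries, optimised at B3LYP-D3(BJ)/def2-SVP, serves both levels; reaction energies are differences between the separate, relaxed molecules of the two sides; electronic energies in the gas phase are used throughout. This step's reaction energy is -48.5 kcal/mol at B3LYP-D3(BJ)/def2-SVP and -49.3 kcal/mol at ωB97M-V/def2-TZVP; that is a shift of -0.8 kcal/mol. Within the class, over 232 counted steps, the shift has a median of -1.5 kcal/mol, eight of ten from -2.9 kcal/mol to -0.2 kcal/mol; this step, one of those counted, lies inside that span. For a further step in this class, take 1.5 kcal/mol off the value at B3LYP-D3(BJ)/def2-SVP, and the result estimates its reaction energy at ωB97M-V/def2-TZVP, give or take 1.4 kcal/mol, that span's farthest reach from its median; the margin is on the shift between the two levels alone, not on how accurate either level is. For this step the rule yields -48.5 kcal/mol less 1.5 kcal/mol, that is -50.0 kcal/mol, against -49.3 kcal/mol at ωB97M-V/def2-TZVP, a gap of 0.7 kcal/mol, inside the margin.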